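What do the reacting atoms of this step carry, and how far along its path does the saddle point lie?

Take it slowly and keep the labels in view, starting with the drawing: `O=c1o[cH:8][cH:2][cH:5][cH:9]1.CC(=O)/[CH:1]=[CH:7]/C(F)(F)F>>CC(=O)[C@H:1]1[C@H:8]2OC(=O)[C@H:9]([CH:5]=[CH:2]2)[C@@H:7]1C(F)(F)F`. Four carbons react, two in each molecule. In the alkene, C1 carries an acetyl group and C7 carries a trifluoromethyl group. In the ring, C8 is bonded to the ring oxygen, and that oxygen is bonded to the ring carbonyl carbon. C9 is bonded directly to the same carbonyl carbon. The lactone unit therefore touches both reacting ring carbons, through its oxygen at C8 and through its carbonyl carbon at C9. Each of the four reacting carbons is drawn with one hydrogen, and each keeps it in the product. C2 and C5 stand between C8 and C9, and each bears one hydrogen and no other group. The molecule `O=c1cccco1` is a six-membered ring of five carbons and one oxygen, and `CC(=O)/C=C/C(F)(F)F` is an open chain with one carbon-carbon double bond beside its ketone carbonyl.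

The step drawn here, read from left to right, is a Diels-Alder reaction of a 2-pyrone with an alkene.

Now follow the atoms across the arrow. Two bonds form: C9-C7 and C8-C1. C9 thus meets the carbon that carries the trifluoromethyl group, and C8 meets the carbon that carries the acetyl group. No bond breaks as drawn. In the same step, C7-C1 drops to a single bond. Inside the old ring, C2-C8 drops to a single bond, C9-C5 drops to a single bond, and C5-C2 rises to a double bond.

Now read around the product `CC(=O)[C@@H:1]1[C@@H:7](C(F)(F)F)[C@H:9]2[CH:5]=[CH:2][C@@H:8]1OC2=O`. Going from C1 to C7, C9, C5, C2 and C8 and back to C1 closes a six-membered carbon ring. The ring oxygen and the carbonyl carbon remain as a bridge of two atoms between C8 and C9, so the product is bicyclic. C1 still bears the acetyl group, and C7 still bears the trifluoromethyl group.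

The transition state has the shape s-trans: the non-reacting carbonyl group on C1 has its oxygen on the side of its bond to C1 away from the double bond C7-C1.

At B3LYP-D3(BJ)/def2-SVP in the gas phase: electronic energies, counted from the complex of the two partners; a bond's progress is the share made of its change in Wiberg bond order between the path's two ends. 23.0 kcal/mol up to the saddle point, -15.0 kcal/mol from end to end of the path. The saddle point has C9-C7 at 2.19 Å (bond order 0.40) and C8-C1 at 2.19 Å (bond order 0.38). There the two forming bonds have come 41% of their way on the mean; in its class, 181 steps computed alike, the median is 40% and eight of ten lie between 37% and 43%: this step lies inside that span. Up to a reaction energy of -14.4 kcal/mol, their median, these steps make up the more downhill half, with saddle points at a median of 40%; the other half at 41%: within a point of each other: in this class the two halves do not part; this step is of the more downhill half. Beside two other classes computed alike, from the most downhill on, each with its median reaction energy and the median of how far the bonds have come at its saddle points: 207 steps of the kind a 1,3-dipolar cycloaddition of a nitrile ylide to an alkyne: -86.8 kcal/mol, 19%; this step's own class, 181 steps: -14.4 kcal/mol, 40%; 49 steps of the kind a 1,5-shift of a silyl group between the two oxygens of a silyl enol ether of a 1,3-dicarbonyl compound: +0.7 kcal/mol, 50%. A next step of this step's class has 3 points to allow for around the class's median: eight of ten or more of its steps keep within that. At the more reliable ωB97M-V/def2-TZVP the median reaction energy for this step's class would be about -21 kcal/mol in place of -14.4 kcal/mol.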